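`CN(C)c1ccc([C@H]2C[C:2](=[O:1])c3cc(Br)cc(Br)c3N2)cc1.[FeH2:3]<-1<-2(<-[C-]#[O+])<-[P:4](C)(C)CC[NH:5]2CC[P:9]1(C)C`

A: Start with what stays the same: both bromines, the dimethylaminophenyl group and the ring nitrogen of the ketone, and on the metal H3a, P4, N5 and P9 all keep their places.

B: Here is the step, a dibromo dihydroquinolinone ketone meeting an iron dihydride: `CN(C)c1ccc([C@H]2C[C:2](=[O:1])c3cc(Br)cc(Br)c3N2)cc1.[FeH2:3]<-1<-2(<-[C-]#[O+])<-[P:4](C)(C)CC[NH:5]2CC[P:9]1(C)C>>CN(C)c1ccc([C@H]2C[C@@H:2]([O-:1])c3cc(Br)cc(Br)c3N2)cc1.[FeH+:3]<-1<-2(<-[P:9](C)(CC[NH:5]2CC[P:4]1(C)C)C)<-[C-]#[O+]`. The origin of geometries and energies is OrbMol v2, a neural network potential.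

A: What sits on the metal?

B: The ligands of Fe3 at the start include carbon monoxide and an amine pincer with two dimethylphosphino arms. H3a and H3b sit on Fe3 as well.

A: What changes?

B: As drawn, C2-H3b forms, and Fe3-H3b breaks. The change drawn is a hydride transfer from iron to a carbonyl carbon, which gives an ion pair.

A: And the partners?

B: The two drawn molecules lie together as one complex at the start. The complex was taken as a singlet throughout. This is a single step of the cycle, from a complex treated as already formed.

A: Now the forecast.

B: The forecaster saw the drawing, the kind of step, the method and a note on the starting form, but no number. The forecaster placed H3b opposite H3a, with P4 and P9 opposite each other and carbon monoxide opposite N5, and reasoned that two mutually opposed hydrides weakened one another, leaving H3b unusually hydridic. It counted the electron-rich phosphino arms as further push, and saw little crowding in the way of the ketone. It took H5 as the donor of a hydrogen bond to O1, which would activate the carbonyl and, above all, stabilise the developing alkoxide, the main thing keeping a charge-separated pair within reach in the gas phase. It judged the ketone not especially electrophilic, as the ring nitrogen fed electron density through the arene into C2, with the bromines partly offsetting this and the dimethylaminophenyl group too remote to matter. It looked for a modestly uphill step, leaving iron with a vacant site and a stabilised cation. It settled on a low but real barrier and a somewhat late saddle point, with H3b well away from Fe3 and still some way from C2.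

A: What did the calculation find?

B: OrbMol v2 aims to copy ωB97M-V/def2-TZVPD, and a small network taught at this level on like steps corrected its electronic energies. Electronic energies hold no zero-point energy, and a hydrogen moves in this step. The measure is gas-phase electronic energy, from the first minimum. The path passes through a saddle point 8.9 kcal/mol above the start. The start is one located arrangement of the partners, in one conformer, which need not be the lowest. On the barrier the forecaster said 11.0 kcal/mol, which is 2.1 kcal/mol too high. Counted from the start, the final form is 1.0 kcal/mol higher. The final form then faces 7.9 kcal/mol for the reverse step.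

A: What does the top of the barrier look like?

B: At the top of the barrier C2-H3b reads 1.59 Å. On C2-H3b in the transition structure the forecaster named 1.55 Å, which is 0.04 Å too short. Fe3-H3b is 1.64 Å at the top of the barrier. On Fe3-H3b in the transition structure the forecaster gave 1.73 Å, which is 0.09 Å too long. O1···H5 comes to 2.00 Å at the top of the barrier. N5-H5 is 1.02 Å at the top of the barrier. O1-C2 comes to 1.25 Å at the top of the barrier. Fe3-H3a stands at 1.54 Å at the top of the barrier. Fe3-N5 reads 2.08 Å at the top of the barrier. Fe3-P9 is 2.18 Å at the top of the barrier. Fe3-P4 stands at 2.18 Å at the top of the barrier.

A: And the bond lengths at the two ends?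

B: No bond lengths are given for the start and the end, as too few were checked.

A: Where does the step finish?

B: The step ends at an ion pair, in which O1 is held by H5 on N5. The drawing leaves it out, but at the end H3b is still held by Fe3 as well.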